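I look at the drawing: `[CH:5]#[N+:3][S-:2].CC(C)(C)C(=O)[CH:1]=[CH2:4]>>CC(C)(C)C(=O)[C@H:1]1[CH:5]=[N:3][S:2][CH2:4]1`. C1 carries the carbonyl group, and the carbonyl carbon carries a tert-butyl group. C4 is the bare methylene end of the double bond. C5 is a terminal carbon with one hydrogen, triple-bonded to N3. N3 bears the positive charge and S2 the negative one.

As drawn, from left to right, this step is a 1,3-dipolar cycloaddition of a nitrile sulfide to an alkene.

I commit to the bonds. C5-C1 is a new bond. S2-C4 is a new bond. C1-C4 drops to a single bond. C5-N3 is drawn triple on the left and double on the right. The drawn product has a five-membered ring.

How high is the climb, and how much energy does the step release? The forecaster judged the nitrile sulfide to be a high-energy dipole, and mistakenly gave it a weak carbon-sulfur pi bond, though the sulfur is bonded only to nitrogen. It reasoned that a high-lying occupied orbital would leave a small gap to the electron-poor alkene. A gap that small should make the addition easy. The forecaster reasoned that a fragile dipole would turn into two strong sigma bonds and a conjugated carbon-nitrogen double bond in a ring, though that bond in fact has no other pi bond to conjugate with, only a lone pair on sulfur. The reaction should be strongly exothermic on those terms.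

Now I need numbers, and a convention to read them by. Unless something else is named, an energy here is an electronic energy at ωB97M-V/def2-TZVP on geometries from B3LYP-D3(BJ)/def2-SVP in the gas phase, and a barrier is counted from the separated molecules.

I begin with the bare saddle point, which has a barrier of 6.2 kcal/mol in electronic energy above the separated molecules at ωB97M-V/def2-TZVP//B3LYP-D3(BJ)/def2-SVP in the gas phase. The blind forecast of 10.0 kcal/mol for the barrier in electronic energy above the separated molecules at ωB97M-V/def2-TZVP//B3LYP-D3(BJ)/def2-SVP in the gas phase came out 3.8 kcal/mol too high.

I move one kind of energy at a time. Zero-point motion is my next stop, and there I write down a barrier of 7.6 kcal/mol in electronic energy with zero-point energy above the separated molecules at ωB97M-V/def2-TZVP//B3LYP-D3(BJ)/def2-SVP in the gas phase.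

The enthalpy of activation is the heat content of the saddle point minus that of the reactants: electronic energy, zero-point energy, thermal energy and the pressure-volume term. For this step I note a barrier of 6.7 kcal/mol in enthalpy above the separated molecules at ωB97M-V/def2-TZVP//B3LYP-D3(BJ)/def2-SVP in the gas phase.

Then I go to free energy, where the calculation has a barrier of 18.8 kcal/mol in free energy (harmonic, 1 atm) above the separated molecules at ωB97M-V/def2-TZVP//B3LYP-D3(BJ)/def2-SVP in the gas phase. I treat the low modes differently and reach a barrier of 19.4 kcal/mol in free energy (low modes after Grimme, 1 atm) above the separated molecules at ωB97M-V/def2-TZVP//B3LYP-D3(BJ)/def2-SVP in the gas phase.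

The standard state is the last thing I change. The harmonic treatment now carries a barrier of 16.9 kcal/mol in free energy (harmonic, 1 M) above the separated molecules at ωB97M-V/def2-TZVP//B3LYP-D3(BJ)/def2-SVP in the gas phase. The low-mode treatment carries a barrier of 17.5 kcal/mol in free energy (low modes after Grimme, 1 M) above the separated molecules at ωB97M-V/def2-TZVP//B3LYP-D3(BJ)/def2-SVP in the gas phase.

I follow the step to its end. The path has a reaction energy in electronic energy between the minima at the two ends of the path at ωB97M-V/def2-TZVP//B3LYP-D3(BJ)/def2-SVP in the gas phase that comes to -43.1 kcal/mol. It also has a reaction energy in electronic energy between the minima at the two ends of the path at B3LYP-D3(BJ)/def2-SVP in the gas phase that comes to -34.3 kcal/mol. The two sides show a reaction energy in electronic energy between the separate, relaxed molecules of the two sides at ωB97M-V/def2-TZVP//B3LYP-D3(BJ)/def2-SVP in the gas phase that comes to -51.6 kcal/mol. The blind forecast of -47.0 kcal/mol for the reaction energy in electronic energy between the separate, relaxed molecules of the two sides at ωB97M-V/def2-TZVP//B3LYP-D3(BJ)/def2-SVP in the gas phase came out 4.6 kcal/mol too high.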